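I start with the ring, and for that I need the drawing: `C[C:7](C)=[CH2:8].C=[C:2]=[C:3](C)[CH2:6]O>>C=[C:2](/[C:3](C)=[CH:6]\O)[C:7](C)(C)[CH3:8]`. At the saddle point the reacting atoms form a ring of six: C6, H6, C8, C7, C2, C3. I walk round it. H6 is on C6, the carbon that carries the hydroxyl group. C6 is bonded to C3, the allene carbon with the methyl group. C2 is the central carbon of the allene. C7 and C8 are the two ends of the alkene double bond. C7 carries two methyl groups, and C8 is the methylene end.

Now I read off the changes. The C6-H6 bond breaks. The C8-H6 bond forms. The C7-C2 bond forms. C7-C8 drops to a single bond. C2-C3 drops to a single bond. C3-C6 rises to a double bond. So two bonds form and one breaks in the same step. C8 ends up as a methyl group, and C7 ends up carrying three methyl groups. The hydroxyl group stays on C6, and C2 keeps its double bond to its methylene end.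

Two questions are open. How high is this saddle point above the two molecules? How far does that number differ from level to level?

The saddle point and the minima on both sides were optimised at B3LYP-D3(BJ)/def2-SVP. Every other level is a single point on those geometries. The level is B3LYP-D3(BJ)/def2-SVP in the gas phase and the energies are given in electronic energy, unless something else is named; a barrier is counted from the separated molecules. For this step the calculation finds a 31.3 kcal/mol barrier in electronic energy above the separated molecules at B3LYP-D3(BJ)/def2-SVP in the gas phase.

What does the dispersion term do to that number? At B3LYP-D3(BJ)/def2-SVP, in electronic energy, the D3(BJ) dispersion term lowers the barrier, counted from the separated molecules, by 9.9 kcal/mol.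

Now the other levels, one after another, each on those geometries. With the dispersion term set aside, those geometries give a 41.2 kcal/mol barrier in electronic energy above the separated molecules at B3LYP/def2-SVP//B3LYP-D3(BJ)/def2-SVP in the gas phase.

Next, on the same geometries, comes a 39.4 kcal/mol barrier in electronic energy above the separated molecules at M06-2X/def2-TZVP//B3LYP-D3(BJ)/def2-SVP in the gas phase. Set against B3LYP-D3(BJ)/def2-SVP, M06-2X/def2-TZVP//B3LYP-D3(BJ)/def2-SVP raises the barrier, counted from the separated molecules, by 8.1 kcal/mol, both in electronic energy in the gas phase.

The remaining level, on those geometries again, brings a 39.8 kcal/mol barrier in electronic energy above the separated molecules at ωB97M-V/def2-TZVP//B3LYP-D3(BJ)/def2-SVP in the gas phase. Set against B3LYP-D3(BJ)/def2-SVP, ωB97M-V/def2-TZVP//B3LYP-D3(BJ)/def2-SVP raises the barrier, counted from the separated molecules, by 8.5 kcal/mol, both in electronic energy in the gas phase.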